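I start with what the drawing shows me. The reactant is `C[C:6]1=[CH:4][C:2]2(N)N[CH:7]12`. C2 carries an amino group and is bonded to the ring nitrogen, to C4 and to C7. C7 bears one hydrogen and is bonded to the same ring nitrogen and to C6. C6 carries the methyl group and is doubly bonded to C4. So I count two fused rings: a three-membered one made of the nitrogen, C2 and C7, and a four-membered one made of C2, C4, C6 and C7. The two rings share C2-C7.

The product is `C[c:6]1[cH:4][c:2](N)[nH][cH:7]1`, a single five-membered ring. I compare the two drawings. C2-C7 breaks. No hydrogen moves. The amino group and the methyl group stay where they are.

What would one expect from this alone? The forecaster reasoned that cutting the shared bond should let the framework relax into a much more stable five-membered ring. It reasoned that nothing else has to move, so the path should run in a single stage with no intermediate. The forecaster argued that so stable a product should put the transition state early, with the shared bond stretched only slightly there. The forecaster thought that the amino lone pair and the ring nitrogen would feed into C2 as the bond lengthens, and that this should pull the barrier below that of a plain hydrocarbon analogue.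

Now I walk the path. I settle my conventions once. On energies: barriers are counted from the minimum at the reactant end of the path; unless something else is named they are given in electronic energy, in the gas phase, at B3LYP-D3(BJ)/def2-SVP. On bonds: by bond order is meant the Wiberg bond order in the IAO basis.

I watch the shared bond at a point in the opening part of the stretch. The calculation gives that at 25% of the stretch of the path in which the bonds change the electronic energy at B3LYP-D3(BJ)/def2-SVP in the gas phase is 9.2 kcal/mol above the minimum at the reactant end of the path, with C2-C7 at 1.65 Å (bond order 0.74).

Next I look for the top of the profile and ask where the shared bond stands there. The calculation gives that at 77% of that stretch the energy is 15.7 kcal/mol, with C2-C7 at 1.94 Å (bond order 0.37). Where is the saddle point itself? According to the calculation, the transition state lies at 77% of the stretch of the path in which the bonds change.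

On the position: the blind forecast that the transition state would be early does not hold: judged by how far the bond changes have come, the transition state is late.

How high is the climb? The calculation gives a 15.7 kcal/mol barrier in electronic energy above the minimum at the reactant end of the path at B3LYP-D3(BJ)/def2-SVP in the gas phase. A second level on the same geometries gives an 18.9 kcal/mol barrier in electronic energy above the minimum at the reactant end of the path at ωB97M-V/def2-TZVP//B3LYP-D3(BJ)/def2-SVP in the gas phase.

On the height: the blind forecast of 18.0 kcal/mol for the barrier in electronic energy above the minimum at the reactant end of the path at B3LYP-D3(BJ)/def2-SVP in the gas phase came out 2.3 kcal/mol too high.

One question remains, how the path is divided. On that: the blind forecast that the path would run in one stage holds: along the path the bonds change in one stage.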